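Seeing `COc1ccc([N:9]=[N+:6]=[N-:5])cc1.CO[C:4]#[CH:2]>>COc1ccc(-[n:9]2[n:6][n:5][c:4](OC)[cH:2]2)cc1`, the forecaster thought straight away of the methoxy group on the triple bond. As drawn, from left to right, this step is a 1,3-dipolar cycloaddition of an azide to an alkyne. Partner A is `COc1ccc([N:9]=[N+:6]=[N-:5])cc1`, which bears N5, N6 and N9, and partner B is `[CH:2]#[C:4]OC`, which bears C2 and C4. Let us write the ends of each partner on the board and follow the reasoning from there.

The forecaster reasoned that the methoxy group would push electron density onto C2, and that C4 would be the electrophilic end of partner B. It reasoned that N5 would be the more electrophilic and more exposed end of partner A, and that N9 would be the less electrophilic end. The drawn product joins C2 to N9 and C4 to N5, so those are the two pairings we have to look at. The forecaster concluded that neither pairing would be the natural donor-acceptor match. It thought the orbital interaction would be weakened by this, and that the barrier should be raised somewhat. It reasoned that the strong release of energy on forming the ring would keep the barrier in check, and it inferred its figure from that balance. The forecaster reasoned that neither new bond would have a clear polar advantage. The forecaster expected N5-C4 to be slightly longer than N9-C2 at the transition state, since the methoxy group on C4 would stand in the approach. The forecaster concluded from the strong release of energy and the barrier it had in mind that the transition state would be central.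

Now we turn to the calculation, and we begin with the geometry of the saddle point. The optimised structure has N9-C2 measuring 2.21 Å at the transition state. The forecast of 2.16 Å for N9-C2 is 0.05 Å shorter than the calculated value and counts as a hit. The second forming bond shows N5-C4 measuring 2.26 Å. The forecast of 2.26 Å for N5-C4 is exactly the calculated value and counts as a hit. Side by side, N5-C4 at the transition state, 2.26 Å, is longer than N9-C2, 2.21 Å. Going on to the product end of the path, we find N9-C2 measuring 1.37 Å at the product end of the path and N5-C4 measuring 1.36 Å.

We have the lengths, so now we ask how far the bonding has come. Bond orders are Wiberg bond orders in the IAO basis and charges are IAO charges, at B3LYP-D3(BJ)/def2-SVP. At the saddle point we write down N9-C2 with a bond order of 0.26 at the transition state and N5-C4 with a bond order of 0.26. Inside the partners stand N6-N5 with a bond order of 2.12 and C2-C4 with a bond order of 2.42. N9-C2 stands at 21% of its change in bond order, and N5-C4 stands at 20% of its change in bond order. The blind forecast that the transition state would be central does not hold: the saddle point is early. Along the path N9-C2 and N5-C4 change together, and along the path the bonds change in one stage.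

Now the energies, and here the level is ωB97M-V/def2-TZVP//B3LYP-D3(BJ)/def2-SVP in the gas phase, energies are told in electronic energy with zero-point energy and a barrier is measured from the separated molecules, save where something else is named. For the whole step we write down a reaction energy that comes to -75.7 kcal/mol in electronic energy with zero-point energy between the separate, relaxed molecules of the two sides at ωB97M-V/def2-TZVP//B3LYP-D3(BJ)/def2-SVP in the gas phase. Next we split the climb into its parts. We start with partner A, which carries an electronic distortion energy of partner A of 17.4 kcal/mol at B3LYP-D3(BJ)/def2-SVP in the gas phase. Partner B comes with an electronic distortion energy of partner B of 10.7 kcal/mol at B3LYP-D3(BJ)/def2-SVP in the gas phase. Between them stands an electronic interaction energy of -12.7 kcal/mol between the two distorted partners at the transition state at B3LYP-D3(BJ)/def2-SVP in the gas phase. The 17.4 kcal/mol of electronic energy to distort partner A, the 10.7 kcal/mol of electronic energy to distort partner B and the electronic interaction energy of -12.7 kcal/mol between them add up to the barrier of 15.4 kcal/mol in electronic energy above the separated molecules at B3LYP-D3(BJ)/def2-SVP in the gas phase. The climb we want for the whole board comes out as a barrier of 22.6 kcal/mol in electronic energy with zero-point energy above the separated molecules at ωB97M-V/def2-TZVP//B3LYP-D3(BJ)/def2-SVP in the gas phase. The blind forecast of 22.0 kcal/mol for the barrier in electronic energy with zero-point energy above the separated molecules at ωB97M-V/def2-TZVP//B3LYP-D3(BJ)/def2-SVP in the gas phase lies 0.6 kcal/mol under the calculated value and counts as a hit.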